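I start with what both reactions share. The alkyne `CC#COC` is the same in each. The ring it meets has six atoms in each, and its atoms carry the same labels. I write out the first reaction: `O=c1o[cH:2][cH:1][c:3](C(F)(F)F)[cH:4]1.CO[C:9]#[C:8]C>>CO[C:9]1=[C:8](C)[C@@H:4]2C(=O)O[C@H:2]1[CH:1]=[C:3]2C(F)(F)F`. Alkyne carbon C8 bonds to C4, and alkyne carbon C9 bonds to C2. Two bonds form, C4-C8 and C2-C9. In both products, C3-C1 is drawn as a double bond, and so is C8-C9.

Now the one difference. It is the group on C3: trifluoromethyl in the ring `O=c1[cH:4][c:3](C(F)(F)F)[cH:1][cH:2]o1`, methyl in the ring `C[c:3]1[cH:1][cH:2]oc(=O)[cH:4]1`. C3 is in neither new bond. I check its neighbours. C3 is bonded to C4, so the group sits next to an atom that takes a new bond. C1 stands between C3 and C2, so the other bonding atom is further off.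

What does this swap do to the barrier? What happens at each new bond? Where does each reaction end?

I need energies now. Here the level is ωB97M-V/def2-TZVP//B3LYP-D3(BJ)/def2-SVP in the gas phase, energies are told in electronic energy and a barrier is measured from the separated molecules, save where something else is named. I take the barrier straight away. In the calculation, going from the trifluoromethyl member to the methyl member raises the barrier in electronic energy above the separated molecules at ωB97M-V/def2-TZVP//B3LYP-D3(BJ)/def2-SVP in the gas phase by 3.2 kcal/mol, from 20.0 kcal/mol to 23.2 kcal/mol.

Now the transition states. I go to the bond beside the group. The bond to ask about is C4-C8. C4-C8 at the transition state of the trifluoromethyl member, 2.42 Å, is shorter than that bond at the transition state of the methyl member, 2.47 Å.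

Then the bond at the other end of the alkyne. C2-C9 at the transition state of the methyl member, 2.07 Å, is shorter than that bond at the transition state of the trifluoromethyl member, 2.12 Å.

I compare the two bonds inside each member. I begin with trifluoromethyl. C2-C9 at the transition state of the trifluoromethyl member, 2.12 Å, is shorter than C4-C8, 2.42 Å. Now methyl. C4-C8 at the transition state of the methyl member, 2.47 Å, is longer than C2-C9, 2.07 Å.

Next I want the charges on the four atoms that take new bonds, and I fix my terms. The charges are IAO charges and the bond orders are of Wiberg's kind, in the IAO basis, at B3LYP-D3(BJ)/def2-SVP. The two members are about the same in the charge on C4, the charge on C2, the charge on C8 and the charge on C9, all at the transition state.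

Where on the path do these saddle points stand? The optimised structures answer it: the transition state is early in both members.

I move to the end of the path. Where do the products lie? The reaction energy in electronic energy between the separate, relaxed molecules of the two sides at ωB97M-V/def2-TZVP//B3LYP-D3(BJ)/def2-SVP in the gas phase for the methyl member, -44.9 kcal/mol, is higher than that for the trifluoromethyl member, -47.8 kcal/mol.

I have one barrier comparison left. As computed, the barrier in electronic energy above the separated molecules at B3LYP-D3(BJ)/def2-SVP in the gas phase for the methyl member, 19.2 kcal/mol, is higher than that for the trifluoromethyl member, 16.2 kcal/mol.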